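Bonds to make and break in `COC(=O)O[C:2](/[CH:4]=[N:8]/C)=[N+:6]=[N-:5]>>COC(=O)O[c:2]1[cH:4][n:8](C)[n:5][n:6]1`: N8-N5 is the new bond, and the drawing shows none gone. As drawn, from left to right, this step is a ring closure of an alpha-diazoimine to a 1,2,3-triazole.

The left side is an open chain with two reactive ends. C2 is the diazo carbon, and the diazo unit runs from it through N6 to the terminal N5, with a formal plus on N6 and a formal minus on N5. C2 also bears the oxygen of the methyl carbonate group, and C4-C2 is drawn as a single bond. C4 carries one hydrogen and is the imine carbon, doubly bonded to N8, and N8 bears a methyl group. The right side is a neutral triazole with no formal charges on any atom. Its ring has five atoms, three of them nitrogen. Closing N8-N5 puts the terminal nitrogen of the diazo unit onto the imine nitrogen, and N8 now has three neighbours: C4, N5 and the methyl carbon. N5 and N6 carry no substituent in the ring. Written with localised bonds, N8-C4 and C2-N6 drop to single bonds and C4-C2 rises to a double bond.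

The comparison is of electronic energies in the gas phase; one set of geometries, optimised at B3LYP-D3(BJ)/def2-SVP, serves both levels; a reaction energy is the difference between the reactant and the product, each at its lowest located minimum. For this step the calculation gives a reaction energy of -31.0 kcal/mol at B3LYP-D3(BJ)/def2-SVP and of -35.1 kcal/mol at ωB97M-V/def2-TZVP; the shift is -4.1 kcal/mol. For this class (92 counted steps), the median shift is -4.5 kcal/mol, with eight of ten between -5.7 kcal/mol and -3.9 kcal/mol; among those counted, this step lies inside that span. For a further step of this class, take 4.5 kcal/mol off the value at B3LYP-D3(BJ)/def2-SVP, and the result estimates that step's reaction energy at ωB97M-V/def2-TZVP, with a margin of 1.2 kcal/mol, that span's farthest reach from its median; the margin tells how well the one level can stand in for the other in this class, not how accurate either is. Applied to this step, the rule turns -31.0 kcal/mol into -35.5 kcal/mol (less 4.5 kcal/mol), against -35.1 kcal/mol at ωB97M-V/def2-TZVP, 0.4 kcal/mol away, inside the margin.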